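The reactant end of the path holds the two partners, and the step as drawn is `CCC[C:2](=[C:5]=[O:8])[C:3](C)=[O:6].C[C:4]#[C:10]C>>CCC[c:2]1[c:5](=[O:8])[c:10](C)[c:4](C)[o:6][c:3]1C`. As drawn, from left to right, this step is a [4+2] cycloaddition of an alpha-oxoketene with an alkyne to a 4H-pyran-4-one.

Take the left side atom by atom. In `CCC[C:2](=[C:5]=[O:8])[C:3](C)=[O:6]`, C2 carries the propyl group, and a double bond joins it to C5, which has a double bond to O8. C3 also stands on C2; it carries a methyl group and has a double bond to O6. In `C[C:4]#[C:10]C`, a triple bond joins C4 and C10, and each of these two carbons bears a methyl group.

The product `CCC[c:2]1[c:3](C)[o:6][c:4](C)[c:10](C)[c:5]1=[O:8]` holds a six-membered ring with one oxygen in it. Going round that ring, the atoms run C2, C5, C10, C4, O6, C3. O8 stays outside the ring, as the carbonyl oxygen on C5. The propyl group remains on C2, and the methyl group remains on C3. Comparing the two sides, two bonds form: O6-C4 and C5-C10. No bond breaks as drawn, and every atom of both partners ends up in the one product.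

Energies and bond orders now enter. Unless something else is named, an energy here is an electronic energy at B3LYP-D3(BJ)/def2-SVP in the gas phase, and a barrier is counted from the complex of the two partners. Also, by bond order is meant the Wiberg bond order in the IAO basis, by charge the IAO charge. The atoms to watch are O6 and C4 on the one hand, C5 and C10 on the other. At 3% of the stretch of the path in which the bonds change the electronic energy at B3LYP-D3(BJ)/def2-SVP in the gas phase is 14.3 kcal/mol above the complex of the two partners, with O6-C4 at 2.60 Å (bond order 0.02), C5-C10 at 2.42 Å (0.10).

Where does the transition state lie? The transition state lies at 35% of the stretch of the path in which the bonds change, and judged by how far the bond changes have come, the transition state is early. The bonds to look at there are again C5-C10 and O6-C4. At 35% of the stretch of the path in which the bonds change the electronic energy at B3LYP-D3(BJ)/def2-SVP in the gas phase is 21.1 kcal/mol above the complex of the two partners, with O6-C4 at 2.41 Å (bond order 0.10), C5-C10 at 1.86 Å (0.47). At 35% of that stretch the path is not yet at its end: the energy there lies 79.2 kcal/mol above the minimum at the product end of the path. Next comes a reaction energy in electronic energy between the minima at the two ends of the path at B3LYP-D3(BJ)/def2-SVP in the gas phase that comes to -58.1 kcal/mol.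

How high is the barrier of this step? The climb comes out as a 21.1 kcal/mol barrier in electronic energy above the complex of the two partners at B3LYP-D3(BJ)/def2-SVP in the gas phase. Beside it stands a 26.6 kcal/mol barrier in electronic energy above the complex of the two partners at ωB97M-V/def2-TZVP//B3LYP-D3(BJ)/def2-SVP in the gas phase.

Which of the two new bonds has come further at the transition state? C5-C10 is further along than O6-C4 at the transition state.

Do the two new bonds change together or one after the other? Along the path O6-C4 lags behind C5-C10. In terms of the stretch itself, C5-C10 reaches half of its change at 38% of the stretch of the path in which the bonds change, and O6-C4 reaches half of its change at 68% of that stretch. Along the path the bonds change in one stage.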